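`C[C:7](C[C:1](=O)[NH2:5])=[O:4]`

Four atoms carry every change in this step: C7, N5, C1 and O4, and at the saddle point they form a ring of four reacting atoms. What has to be known before any energy is quoted? To begin with, what the drawing itself demands. The reactant `C[C:7](C[C:1](=O)[NH2:5])=[O:4]` holds a ketone carbon C7 with its oxygen O4, and, one methylene group along the chain, an amide carbon C1 that bears the amino nitrogen N5. The product `C[C:7]1([NH2:5])C[C:1](=O)[O:4]1` has the amino group on C7 and the oxygen O4 bridging C7 and C1. The amino group changes its carbon: C1-N5 breaks and C7-N5 forms. The ketone oxygen takes the vacated place, so C1-O4 forms, and C7-O4 drops to a single bond. The product as drawn is a lactone ring of O4, C7, the methylene carbon and C1.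

A sceptic asks next where the geometries come from. The saddle point and the minima on both sides of it were optimised at B3LYP-D3(BJ)/def2-SVP in the gas phase; every other level named below is a single point on those structures. One convention is needed for reading the energies: unless something else is named, an energy here is an electronic energy at B3LYP-D3(BJ)/def2-SVP in the gas phase, and a barrier is counted from the minimum at the reactant end of the path.

How high is the saddle point at the level that found it? The answer computed there is a barrier in electronic energy above the minimum at the reactant end of the path at B3LYP-D3(BJ)/def2-SVP in the gas phase that comes to 71.9 kcal/mol. And where does the product lie? The same level yields a reaction energy in electronic energy between the minima at the two ends of the path at B3LYP-D3(BJ)/def2-SVP in the gas phase that comes to 20.3 kcal/mol.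

What does the same name without its dispersion term give for this saddle point? The single points lead to a barrier in electronic energy above the minimum at the reactant end of the path at B3LYP/def2-SVP//B3LYP-D3(BJ)/def2-SVP in the gas phase that comes to 72.6 kcal/mol. As for the difference, set against B3LYP-D3(BJ)/def2-SVP, B3LYP/def2-SVP//B3LYP-D3(BJ)/def2-SVP moves the barrier, counted from the minimum at the reactant end of the path, by 0.7 kcal/mol, which counts as about the same, both in electronic energy in the gas phase. For the two ends of the path this level has a reaction energy in electronic energy between the minima at the two ends of the path at B3LYP/def2-SVP//B3LYP-D3(BJ)/def2-SVP in the gas phase that comes to 20.5 kcal/mol.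

What remains is the level that differs in both functional and basis set. How high does it put the saddle point, and where the product? For the barrier the calculation finds a barrier in electronic energy above the minimum at the reactant end of the path at M06-2X/def2-TZVP//B3LYP-D3(BJ)/def2-SVP in the gas phase that comes to 71.3 kcal/mol. For the product it returns a reaction energy in electronic energy between the minima at the two ends of the path at M06-2X/def2-TZVP//B3LYP-D3(BJ)/def2-SVP in the gas phase that comes to 16.7 kcal/mol. On the barrier's difference, set against B3LYP-D3(BJ)/def2-SVP, M06-2X/def2-TZVP//B3LYP-D3(BJ)/def2-SVP moves the barrier, counted from the minimum at the reactant end of the path, by 0.6 kcal/mol, which counts as about the same, both in electronic energy in the gas phase.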